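Question: for the fragmentation `C[C:6](=[O:3])[NH:7][CH2:1][CH2:8]C>>C[CH:8]=[CH2:1].[H]/[N:7]=[C:6](\C)[OH:3]`, how high is the barrier at each of the levels applied to it, and by how much does each other level differ from the level of the geometry?

Start from the structures as drawn. The reactant `C[CH2:8][CH2:1][NH:7][C:6](C)=[O:3]` is a secondary amide. The carbonyl carbon C6 carries a methyl group, the oxygen O3 and the nitrogen N7. N7 holds one hydrogen and the methylene carbon C1. C1 is joined to C8, which bears a methyl group and the hydrogen H8. The products are the alkene `[CH2:1]=[CH:8]C` and the fragment `[H]/[N:7]=[C:6](\C)[OH:3]`, in which the former H8 sits on O3.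

From this the bond changes can be read off. O3-H8 forms. C8-H8 breaks, and C1-N7 breaks as well. C8-C1 rises to a double bond, N7-C6 rises to a double bond, and C6-O3 drops to a single bond. At the saddle point the reacting atoms form a ring of six atoms: H8, C8, C1, N7, C6 and O3.

Two bonds are given up and one new bond appears, all in the same step. What does that cost? A convention comes in at this point: energies are given in electronic energy at B3LYP-D3(BJ)/def2-SVP in the gas phase, unless something else is named, and a barrier is counted from the minimum at the reactant end of the path. The saddle point and the minima on both sides were optimised at that level, and every other level is a single point on those geometries.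

For the climb from the amide the calculation finds a barrier of 61.7 kcal/mol in electronic energy above the minimum at the reactant end of the path at B3LYP-D3(BJ)/def2-SVP in the gas phase. The product side lies at a 29.8 kcal/mol reaction energy in electronic energy between the minima at the two ends of the path at B3LYP-D3(BJ)/def2-SVP in the gas phase.

What do the other two levels give? The next one yields a barrier of 64.9 kcal/mol in electronic energy above the minimum at the reactant end of the path at M06-2X/def2-TZVP//B3LYP-D3(BJ)/def2-SVP in the gas phase. Against the geometry's own level, going from B3LYP-D3(BJ)/def2-SVP to M06-2X/def2-TZVP//B3LYP-D3(BJ)/def2-SVP, in electronic energy in the gas phase, raises the barrier, counted from the minimum at the reactant end of the path, by 3.2 kcal/mol. Between the ends of the path this level has a 26.8 kcal/mol reaction energy in electronic energy between the minima at the two ends of the path at M06-2X/def2-TZVP//B3LYP-D3(BJ)/def2-SVP in the gas phase.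

The remaining level returns a barrier of 64.5 kcal/mol in electronic energy above the minimum at the reactant end of the path at ωB97M-V/def2-TZVP//B3LYP-D3(BJ)/def2-SVP in the gas phase. It comes with a 27.0 kcal/mol reaction energy in electronic energy between the minima at the two ends of the path at ωB97M-V/def2-TZVP//B3LYP-D3(BJ)/def2-SVP in the gas phase. As for its shift, going from B3LYP-D3(BJ)/def2-SVP to ωB97M-V/def2-TZVP//B3LYP-D3(BJ)/def2-SVP, in electronic energy in the gas phase, raises the barrier, counted from the minimum at the reactant end of the path, by 2.8 kcal/mol.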